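The step as drawn: `FC(F)(F)[C:5]([O:2][CH2:7][C:3](Oc1ccccc1)=[CH2:8])=[NH:4]>>FC(F)(F)[C:5](=[O:2])[NH:4][CH2:8][C:3](Oc1ccccc1)=[CH2:7]`. C5 carries the trifluoromethyl group, a double bond to N4 and a single bond to O2. O2 is joined to C7, and C7 to C3. C3 carries the phenoxy group and a double bond to the methylene end C8.

As drawn, from left to right, this step is a [3,3]-sigmatropic rearrangement of an allylic imidate to an amide (the Overman type).

O2-C7 breaks and N4-C8 forms. C5-O2 rises to a double bond and N4-C5 drops to a single bond. C3-C8 drops to a single bond and C7-C3 rises to a double bond. The reacting atoms form a ring of six atoms, in a chair at the saddle point.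

The forecaster expected the trifluoromethyl group on C5 to draw electron density from N4 and to weaken O2-C7. It judged that the net effect would be a modest acceleration. It reasoned that the phenoxy group on C3 would raise the electron density at C8 and, mistakenly, that this would favour attack by N4; a more electron-rich carbon is normally a poorer target for a nucleophilic nitrogen. It thought that the chair would avoid the eclipsing of the boat. It concluded that these effects would pull the barrier down. For the energy of the whole step, the forecaster reasoned that the amide would be much more stable than the imidate. It reasoned that a carbon-oxygen double bond would be stronger than a carbon-nitrogen one. It thought that the nitrogen lone pair would conjugate better with the carbonyl. It judged that the type of alkene would stay unchanged from one side to the other.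

What follows is electronic energy at ωB97M-V/def2-TZVP on geometries from B3LYP-D3(BJ)/def2-SVP in the gas phase, with each barrier counted from the reactant at its lowest located minimum, wherever nothing else is named.

For this step the calculation arrives at a 39.3 kcal/mol barrier at ωB97M-V/def2-TZVP//B3LYP-D3(BJ)/def2-SVP in the gas phase, in electronic energy, above the reactant at its lowest located minimum.

The blind forecast of 26.0 kcal/mol for the barrier in electronic energy above the reactant at its lowest located minimum at ωB97M-V/def2-TZVP//B3LYP-D3(BJ)/def2-SVP in the gas phase proved 13.3 kcal/mol too low.

How much does that figure move with the method? Level after level on the same structures (the saddle point and the minima on both sides, from B3LYP-D3(BJ)/def2-SVP), the barrier in electronic energy above the reactant at its lowest located minimum in the gas phase reads 33.9 kcal/mol at B3LYP-D3(BJ)/def2-SVP, 31.9 kcal/mol at B3LYP/6-31G(d), 40.7 kcal/mol at M06-2X/6-311+G(d,p), 41.1 kcal/mol at M06-2X/def2-TZVP and 39.3 kcal/mol at ωB97M-V/def2-TZVP.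

Taking the levels one at a time, with B3LYP-D3(BJ)/def2-SVP as the reference, B3LYP/6-31G(d)//B3LYP-D3(BJ)/def2-SVP gives a barrier, counted from the reactant at its lowest located minimum, that is 2.0 kcal/mol lower, in electronic energy in the gas phase. Next, with B3LYP-D3(BJ)/def2-SVP as the reference, M06-2X/6-311+G(d,p)//B3LYP-D3(BJ)/def2-SVP gives a barrier, counted from the reactant at its lowest located minimum, that is 6.8 kcal/mol higher, in electronic energy in the gas phase. Last, with B3LYP-D3(BJ)/def2-SVP as the reference, M06-2X/def2-TZVP//B3LYP-D3(BJ)/def2-SVP gives a barrier, counted from the reactant at its lowest located minimum, that is 7.2 kcal/mol higher, in electronic energy in the gas phase.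

That leaves where the step leads. The path ends with a -17.9 kcal/mol reaction energy at ωB97M-V/def2-TZVP//B3LYP-D3(BJ)/def2-SVP in the gas phase, in electronic energy, between the minima at the two ends of the path. The geometry work itself has a -20.3 kcal/mol reaction energy at B3LYP-D3(BJ)/def2-SVP in the gas phase, in electronic energy, between the minima at the two ends of the path. The end points also show a -18.6 kcal/mol reaction energy at ωB97M-V/def2-TZVP//B3LYP-D3(BJ)/def2-SVP in the gas phase, in electronic energy, between the reactant and the product, each at its lowest located minimum.

On the energy of the whole step, the blind forecast of -17.0 kcal/mol for the reaction energy in electronic energy between the reactant and the product, each at its lowest located minimum at ωB97M-V/def2-TZVP//B3LYP-D3(BJ)/def2-SVP in the gas phase proved 1.6 kcal/mol too high, which counts as a hit.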